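What could a forecaster see here, and what stayed hidden from it? It saw the structures, the bonds that change, the level and the medium, and it saw no number of the calculation. The step is drawn as `COC(=O)[C:9]1=[C:3](c2ccccc2F)[CH2:8][C:7](=[O:6])[CH2:5]1>>COC(=O)[C:9]([C:3](c1ccccc1F)=[CH2:8])=[CH2:5].[C-:7]#[O+:6]`. The step drawn here, read from left to right, is a cheletropic loss of carbon monoxide from a cyclic ketone to a diene.

Start with what anyone can read from that drawing. The carbocycle of the reactant has five atoms. C7 carries O6 as the ketone, C9 carries the ester group, and C3 carries the fluorinated aryl ring. C9 and C3 share the double bond of the ring, while C8 and C5 are the two methylene carbons flanking C7. C8-C7 and C5-C7 break, and C7 leaves with O6 as carbon monoxide. On the product side, C8-C3 and C9-C5 are drawn as double bonds, and C3-C9 drops to a single bond.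

What would someone reason from this alone? The forecaster reasoned that a strong carbon-carbon bond would have to be stretched on each side of the carbonyl group before the new pi bonds and the carbon-oxygen triple bond could pay back. The ester on C9 and the aryl group on C3 should help only modestly by stabilising the developing diene. It guessed a barrier somewhat below that of the bare ring. The forecaster also thought that the two breaking bonds would stretch unequally. It reasoned, mistakenly, that the ester-bearing C9 would better delocalise the electron density building up as C5-C7 lengthened; in fact C9 is the middle carbon of the allyl unit, so density on C5 spreads to C3, not to C9 or its ester. On that premise it expected C5-C7 to run ahead and C8-C7 to lag. The saddle point should sit near the middle of the path, the forecast concluded.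

A careful reader wants each of these claims tested separately, so what has to be known? The height of the barrier comes into question, then the two lengths, then the place of the saddle point on the path. Energies need a stated footing. Here, the level is ωB97M-V/def2-TZVP//B3LYP-D3(BJ)/def2-SVP in the gas phase and the energies are given in free energy (low modes after Grimme, 1 atm), unless something else is named; a barrier is counted from the reactant at its lowest located minimum. Is there one climb or several? The path has a single stage. What does the whole step cost? The balance between its two sides is a 12.8 kcal/mol reaction energy in free energy (low modes after Grimme, 1 atm) between the separate, relaxed molecules of the two sides at ωB97M-V/def2-TZVP//B3LYP-D3(BJ)/def2-SVP in the gas phase. And how high is the pass itself? The calculation gives a barrier in free energy (low modes after Grimme, 1 atm) above the reactant at its lowest located minimum at ωB97M-V/def2-TZVP//B3LYP-D3(BJ)/def2-SVP in the gas phase that comes to 54.4 kcal/mol. The blind forecast of 46.0 kcal/mol for the barrier in free energy (low modes after Grimme, 1 atm) above the reactant at its lowest located minimum at ωB97M-V/def2-TZVP//B3LYP-D3(BJ)/def2-SVP in the gas phase was 8.4 kcal/mol too low.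

Now the geometry, beginning with the unstretched ring. The optimised structure has a C8-C7 distance of 1.53 Å at the reactant end of the path and a C5-C7 distance of 1.53 Å. How long is each bond at the top of the pass? For the methylene carbon next to the aryl-bearing C3, the calculation reports a C8-C7 distance of 2.20 Å at the transition state. The forecast of 2.05 Å for C8-C7 was 0.15 Å too short, which counts as a hit. On the side of the ester-bearing C9, the structure has a C5-C7 distance of 2.08 Å. The forecast of 2.25 Å for C5-C7 was 0.17 Å too long.

Lengths are one measure of change, and bond orders are another, so what do those say? By bond order is meant the Wiberg bond order in the IAO basis, by charge the IAO charge, at B3LYP-D3(BJ)/def2-SVP. The breaking pair shows a C8-C7 bond order of 0.36 at the transition state and a C5-C7 bond order of 0.43. The carbon skeleton shows a C8-C3 bond order of 1.45, a C9-C5 bond order of 1.38 and a C3-C9 bond order of 1.31. The departing carbonyl unit has a C7-O6 bond order of 2.27.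

One question remains: how far along the way has the saddle point come? C8-C7 has covered 63% of the way to its product bond order, and C5-C7 has covered 56% of the way to its product bond order. The guess that C5-C7 would run ahead did not hold: it is C8-C7 that leads. The two breaking bonds have made 59% of their change in bond order on average. The computed structure has a synchronicity of 0.94 at the transition state. The blind forecast that the transition state would be central holds: the saddle point is central.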